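Which way round does nitrous oxide add across the triple bond of this pyridyl alkyne, and how high is the barrier each way?

Good question, and it helps to begin with what the drawings alone tell us, before any energy comes in. One molecule is `[N-:3]=[N+:4]=[O:5]`, a chain of three atoms with the formal negative charge on the terminal nitrogen N3, the formal positive charge on the central nitrogen N4, and the oxygen O5 as the second terminal atom. Neither end of this chain carries any group at all. The other molecule is `c1cc([C:1]#[CH:7])ccn1`. Its triple bond has two different ends: C1 carries the pyridine ring, joined at the ring position across from the ring nitrogen, while C7 carries a single hydrogen.

Each end of the chain must bond to one end of the triple bond, and that can happen in two ways. Here is one of them, the substituted carbon at oxygen path: `[N-:3]=[N+:4]=[O:5].c1cc([C:1]#[CH:7])ccn1>>c1cc(-[c:1]2[o:5][n:4][n:3][cH:7]2)ccn1`. O5-C1 forms and N3-C7 forms. The other is the substituted carbon at nitrogen path: `[N-:3]=[N+:4]=[O:5].c1cc([C:1]#[CH:7])ccn1>>c1cc(-[c:1]2[n:3][n:4][o:5][cH:7]2)ccn1`. There O5-C7 forms and N3-C1 forms. Both paths close a ring of five atoms out of O5, N4, N3, C7 and C1, and the chain stays joined in the sequence N3, N4, O5. What differs is the position of the pyridine ring: it sits on the ring carbon bonded to oxygen in one product and on the ring carbon bonded to nitrogen in the other.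

What might one expect from the structures alone? The forecaster reasoned that N3 should be the nucleophilic end of the chain and O5 the electrophilic end, which is probably mistaken, since in nitrous oxide the terminal nitrogen is usually the electrophilic end and the oxygen the nucleophilic one. It expected the pyridine ring to make the triple bond a moderate acceptor. The forecaster reasoned that C7 should then be the electrophilic carbon and C1 the better site for an electrophile. On those premises, it judged that N3 on C7 with O5 on C1 would be the well-matched pairing and that the opposite pairing would be mismatched. The forecaster expected the pyridine ring to help by conjugating with positive character developing at C1 on the matched pairing. The forecaster expected that the substituted carbon at oxygen path would have the lower barrier.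

What follows is electronic energy at ωB97M-V/def2-TZVP on geometries from B3LYP-D3(BJ)/def2-SVP in the gas phase wherever nothing else is named, with each barrier counted from the separated molecules. Turning to the two barriers, the blind forecast that the substituted carbon at oxygen path would have the lower barrier does not hold: the barrier in electronic energy above the separated molecules at ωB97M-V/def2-TZVP//B3LYP-D3(BJ)/def2-SVP in the gas phase on the substituted carbon at oxygen path, 29.1 kcal/mol, and that on the substituted carbon at nitrogen path, 29.8 kcal/mol, are about the same.

Now let us look inside the two transition states, patiently, one path at a time. For how far each bond has changed we need one convention: bond orders are Wiberg bond orders in the IAO basis, at B3LYP-D3(BJ)/def2-SVP. The optimised structure on the one path has O5-C1 at 2.20 Å and N3-C7 at 1.99 Å at the transition state of the substituted carbon at oxygen path. In these terms, O5-C1 stands at 22% of its change in bond order, and N3-C7 stands at 32% of its change in bond order.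

The other way round, the computed structure has O5-C7 at 2.09 Å and N3-C1 at 2.08 Å at the transition state of the substituted carbon at nitrogen path. Here O5-C7 stands at 25% of its change in bond order, and N3-C1 stands at 29% of its change in bond order. N3-C1 and O5-C7 are about equally far along at the transition state of the substituted carbon at nitrogen path. As for the position along the reaction coordinate, the transition state is early in both paths.

Now set the two barriers side by side. The barrier in electronic energy above the separated molecules at ωB97M-V/def2-TZVP//B3LYP-D3(BJ)/def2-SVP in the gas phase of the substituted carbon at nitrogen path and that of the substituted carbon at oxygen path lie 0.7 kcal/mol apart, which counts as about the same. The substituted carbon at oxygen path and the substituted carbon at nitrogen path lie too close to name a winner.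

Each path ends in its finished ring, and the reaction energy in electronic energy between the separate, relaxed molecules of the two sides at ωB97M-V/def2-TZVP//B3LYP-D3(BJ)/def2-SVP in the gas phase on the substituted carbon at oxygen path, -45.6 kcal/mol, and that on the substituted carbon at nitrogen path, -45.2 kcal/mol, are about the same. Last comes a second pair of barriers: the barrier in electronic energy above the separated molecules at B3LYP-D3(BJ)/def2-SVP in the gas phase on the substituted carbon at oxygen path, 23.5 kcal/mol, is lower than that on the substituted carbon at nitrogen path, 24.6 kcal/mol.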